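I start at the reactant end, with every bond still as drawn. The step is `Fc1c(F)c(F)c(N2CC[C:1](=[O+:7][O-:4])[CH2:3]C2)c(F)c1F>>Fc1c(F)c(F)c(N2CC[C:1]([O:7][OH:4])=[CH:3]C2)c(F)c1F`. I read the left side. C1 is a ring carbon, in a six-membered ring that holds one nitrogen. That nitrogen carries a phenyl ring with five fluorines. C1 is double-bonded to O7. O7 is single-bonded to O4. O7 bears the positive formal charge, O4 the negative one. The two charges cancel, so the molecule is neutral overall. C3 is a ring neighbour of C1. It carries two hydrogens, and H3 is one of them. So the chain runs C3, C1, O7, O4, with H3 on the C3 end of it.

The step drawn here, read from left to right, is a 1,4-shift of a hydrogen from the syn alkyl group of a carbonyl oxide to its end oxygen.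

Now the right side. The former H3 stands on O4, and the formal charges are gone. C3 has one hydrogen left. O4 had none and now has one. I list the changes and commit to them. H3-C3 breaks. H3-O4 forms. C3-C1 rises to a double bond. C1-O7 drops to a single bond. So the six-membered ring stays closed and now holds one double bond. The nitrogen keeps its phenyl ring, and the five fluorines stay where they are. That much comes from the drawing alone. Still open are the height of the climb and the place of its top on the path.

I fix my terms now. Here the level is B3LYP-D3(BJ)/def2-SVP in the gas phase, energies are told in electronic energy and a barrier is measured from the minimum at the reactant end of the path, save where something else is named. By bond order is meant the Wiberg bond order in the IAO basis, by charge the IAO charge.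

How high is the barrier for moving H3 from C3 to O4? The calculation finds a barrier that comes to 15.0 kcal/mol above the minimum at the reactant end of the path, in electronic energy at B3LYP-D3(BJ)/def2-SVP in the gas phase. Beside it stands a barrier that comes to 13.9 kcal/mol above the minimum at the reactant end of the path, in electronic energy at ωB97M-V/def2-TZVP//B3LYP-D3(BJ)/def2-SVP in the gas phase.

Where does the transition state lie? The transition state is reached at 43% of the stretch of the path in which the bonds change. And how is that position graded by the bond orders? Early or late is judged here by the bond orders: on average the two forming and breaking bonds have come 42% of their way at the transition state (early under 40%, late over 60%), which makes it central; the place on the way, in per cent of the stretch, is a second measure. Along the path the bonds change in one stage.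

Next I take H3, with C3 and O4 as its two partners. 51% into the stretch of the path in which the bonds change, the electronic energy at B3LYP-D3(BJ)/def2-SVP in the gas phase stands at 12.1 kcal/mol above the minimum at the reactant end of the path; H3-O4 is 1.25 Å long (bond order 0.51), H3-C3 is 1.45 Å long (0.35).

I stay with H3-O4 and H3-C3. 97% into that stretch the energy stands at -10.9 kcal/mol; H3-O4 is 0.98 Å long (bond order 0.81), H3-C3 is 2.01 Å long (0.05).

The point at 97% of that stretch is not the path's end: its energy stands 8.3 kcal/mol above the minimum at the product end of the path. The calculation gives a reaction energy of -19.2 kcal/mol between the minima at the two ends of the path, in electronic energy at B3LYP-D3(BJ)/def2-SVP in the gas phase.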